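`CC(=O)OC[S@:8](=O)[O:9][CH2:1][C:2](C)=[CH2:7]`

Which bonds change in this step, and in what order?

Start with the ring of five reacting atoms in which the bonds change: S8, O9, C1, C2 and C7. Here is the step as drawn: `CC(=O)OC[S@:8](=O)[O:9][CH2:1][C:2](C)=[CH2:7]>>CC(=O)OC[S:8](=O)([CH2:7][C:2](C)=[CH2:1])=[O:9]`. The step drawn here, read from left to right, is a [2,3] rearrangement of an allyl sulfinate to an allyl sulfone.

Read the left side atom by atom. O9 links S8 to C1, C1 is joined to C2, and C2 is double-bonded to C7. On the right side, C7 is bonded to S8, and the double bond lies between C2 and C1. So C7-S8 forms and C1-O9 breaks. In the drawing, C7-C2 also drops to a single bond, while C2-C1 and O9-S8 each rise to a double bond. Outside the ring, C2 carries a methyl group, and S8 holds a second oxygen and a methylene bearing an ester group.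

Before we go on, a note on terms: by bond order is meant the Wiberg bond order in the IAO basis, by charge the IAO charge, at B3LYP-D3(BJ)/def2-SVP. Now the open questions. Does the path pass through an intermediate, or do the bonds change in a single movement? Does the carbon-oxygen bond go in advance of the new carbon-sulfur bond? Where on the way between the two sides does the saddle point lie?

The optimised saddle point has 2.57 Å for C7-S8 and 2.10 Å for C1-O9 at the transition state. For comparison, the path has C1-O9 measuring 1.44 Å at the reactant end of the path and C7-S8 measuring 1.83 Å at the product end of the path. How far has each bond come? C1-O9 stands at 64% of its change in bond order at the transition state, and C7-S8 stands at 26% of its change in bond order. As for the sequence, along the path C1-O9 changes before C7-S8. Along the path the bonds change in one stage. The three carbons at the saddle point show a bond order of 1.40 for C2-C1 at the transition state and a bond order of 1.49 for C7-C2. On average the two forming and breaking bonds stand at 45% of their change in bond order, and this is a central transition state.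

What happens to the charge on O9 as its bond to C1 stretches? The path opens with O9 with a charge of -0.58 e at the reactant end of the path and arrives at O9 with a charge of -0.77 e at the transition state.

Now the cost of all this. Unless something else is named, barriers are counted from the reactant at its lowest located minimum and given in free energy (harmonic, 1 atm), in the gas phase, at ωB97M-V/def2-TZVP//B3LYP-D3(BJ)/def2-SVP. The calculation gives a barrier that comes to 34.8 kcal/mol in free energy (harmonic, 1 atm) above the reactant at its lowest located minimum at ωB97M-V/def2-TZVP//B3LYP-D3(BJ)/def2-SVP in the gas phase. And where does the step end? It closes with a -10.7 kcal/mol reaction energy in free energy (harmonic, 1 atm) between the reactant and the product, each at its lowest located minimum at ωB97M-V/def2-TZVP//B3LYP-D3(BJ)/def2-SVP in the gas phase.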